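I start with the drawing: `CS/[CH:1]=[CH:5]/[CH:6]=[CH2:3].CO/[CH:8]=[CH:4]/C=O>>CO[C@@H:8]1[C@@H:1](SC)[CH:5]=[CH:6][CH2:3][C@H:4]1C=O`. The methylthio group sits on C1, at one end of the diene. The other end is C3. On the dienophile `CO/[CH:8]=[CH:4]/C=O`, C8 carries a methoxy group and C4 carries the formyl group. Two bonds form, C3-C4 and C1-C8, and a ring of six atoms closes. C6-C5 rises to a double bond, and C1-C5, C3-C6 and C4-C8 drop to single bonds.

Now the partner reaction. Its diene is `[CH2:3]=[CH:6]/[CH:5]=[CH:1]/C`, with a methyl group on C1. The dienophile stays the same. I commit to that as the one change: it sits on C1, an atom that gains a bond.

What would one expect from the structures alone? The forecaster reasoned that a methyl group would be a weak donor. It reasoned that sulfur would be a much stronger donor through its lone pairs. That should raise the diene's highest occupied orbital. The forecaster expected a larger charge transfer to the dienophile in the transition state. It also expected sulfur to stabilise positive character on C1 far better than a methyl group would. The forecaster concluded that the methylthio member would have the lower barrier, and it guessed a size for the gap.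

Energies are given in electronic energy at ωB97M-V/def2-TZVP//B3LYP-D3(BJ)/def2-SVP in the gas phase and a barrier is counted from the separated molecules, unless something else is named. Each member's transition state is the endo one; the exo paths are not compared here. The blind forecast that the methylthio member would have the lower barrier holds: the barrier in electronic energy above the separated molecules at ωB97M-V/def2-TZVP//B3LYP-D3(BJ)/def2-SVP in the gas phase for the methyl member, 24.8 kcal/mol, is higher than that for the methylthio member, 23.1 kcal/mol. On the size of the gap, the blind forecast of 2.0 kcal/mol for the gap by which the methylthio member would lie below the other, both barriers taken in electronic energy above the separated molecules at ωB97M-V/def2-TZVP//B3LYP-D3(BJ)/def2-SVP in the gas phase, came out 0.3 kcal/mol too large, which counts as a hit. I write the difference down plainly: in the calculation, the barrier in electronic energy above the separated molecules at ωB97M-V/def2-TZVP//B3LYP-D3(BJ)/def2-SVP in the gas phase of the methylthio member lies 1.7 kcal/mol below that of the methyl member.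

Now I look inside the two transition states. Bond orders come in here, and the bond orders are of Wiberg's kind, in the IAO basis, at B3LYP-D3(BJ)/def2-SVP. The group sits on C1. The bond to ask about is C1-C8. The share of its change in bond order that C1-C8 has made at the transition state of the methylthio member, 41%, is smaller than that at the transition state of the methyl member, 47%.

What about the other end of the diene, at C3-C4? The two members are about the same in the mean share of their change in bond order that the two forming bonds have made and the share of its change in bond order that C3-C4 has made, all at the transition state.

How evenly do the two forming bonds change? The synchronicity at the transition state of the methylthio member, 0.95, is larger than that at the transition state of the methyl member, 0.85.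

Where does the step end? The reaction energy in electronic energy between the separate, relaxed molecules of the two sides at ωB97M-V/def2-TZVP//B3LYP-D3(BJ)/def2-SVP in the gas phase for the methyl member, -35.9 kcal/mol, and that for the methylthio member, -35.8 kcal/mol, are about the same.

A final pair comes from the method behind the geometries: the barrier in electronic energy above the separated molecules at B3LYP-D3(BJ)/def2-SVP in the gas phase for the methylthio member, 15.7 kcal/mol, is lower than that for the methyl member, 18.3 kcal/mol.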